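`CN(O[CH:3](C)[OH:2])[CH:4]=[O:7]`

Read from the drawing, the reacting carbons are C3, which bears a hydroxyl group and a methyl group, and C4, a formyl carbon, joined through an unlabelled oxygen and a nitrogen that carries a methyl group of its own: `CN(O[CH:3](C)[OH:2])[CH:4]=[O:7]>>CN(O[C:3](C)=[O:2])[CH2:4][OH:7]`. Sorted by what happens to the bonds, this step stands with steps that start from one molecule, from two public data sets, recomputed alike, in which likewise a carbon-hydrogen bond forms, a hydrogen-oxygen bond forms, a carbon-hydrogen bond breaks, a hydrogen-oxygen bond breaks, a carbon-oxygen single bond becomes a double bond and a carbon-oxygen double bond becomes a single bond. Of a structure only the changing bonds, and which of them have an atom in common, decide on membership; 10 non-hydrogen atoms is the largest member's size.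

The reactant is one neutral molecule. C3 has four different substituents: the methyl group, the hydroxyl oxygen O2, the hydrogen H3 and the oxygen that links it to nitrogen. C4 has one hydrogen of its own, the bond to nitrogen and a double bond to O7. Two hydrogens change their partners in this step. C3-H3 breaks and C4-H3 forms, carrying H3 from one carbon to the other. O2-H2 breaks and O7-H2 forms, carrying H2 from one oxygen to the other. C3-O2 rises to a double bond, and C4-O7 drops to a single bond. At the saddle point the reacting atoms form a ring of six atoms: C3, H3, C4, O7, H2 and O2. In the product, C3 is a carbonyl carbon double-bonded to O2, and C4 bears two hydrogens and the hydroxyl group of O7.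

Geometries from B3LYP-D3(BJ)/def2-SVP; on them electronic energies in the gas phase, barriers from the minimum at the reactant end of the path. This step's barrier reads 52.7 kcal/mol at B3LYP-D3(BJ)/def2-SVP and 54.5 kcal/mol at ωB97M-V/def2-TZVP, a move by +1.8 kcal/mol. The 80 steps of its class computed alike show +3.2 kcal/mol in the median for that change, eight of ten between +1.9 kcal/mol and +5.4 kcal/mol: this step lies under the lower end of that span. For a next step of this class computed alike: add the class's median to the barrier at B3LYP-D3(BJ)/def2-SVP and allow for 2.2 kcal/mol: in eight of ten or more of these steps the sum lay that near the barrier at ωB97M-V/def2-TZVP. Taken as it is, this step's barrier at B3LYP-D3(BJ)/def2-SVP misses the one at ωB97M-V/def2-TZVP by 1.8 kcal/mol; adding the median gives 55.9 kcal/mol and leaves 1.4 kcal/mol: within the allowance; the allowance is the greater distance from the median to an end of the span, so a step past the end nearer the median may still lie within it. This step is itself among the 80 steps counted.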